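`O=[N+]([O-])c1cccc([C@H:9]2[CH:5]=[CH:7][CH2:1][S@@:4](=O)[O:3]2)c1>>O=[N+]([O-])c1cccc(/[CH:9]=[CH:5]\[CH:7]=[CH2:1])c1.O=[S:4]=[O:3]`

`O=[S@@:4]1[CH2:1][CH:7]=[CH:5][C@H:9](Cc2ccccc2)[O:3]1>>O=[S:4]=[O:3].c1ccc(C/[CH:9]=[CH:5]\[CH:7]=[CH2:1])cc1`

The two reactions shown share their class: either one, taken from left to right as drawn, is a retro-hetero-Diels-Alder loss of sulfur dioxide from a sultine to a diene.

The 3-nitrophenyl member and the benzyl member have the same six-membered ring on the left-hand side, running from C9 through C5, C7, C1, S4 and O3 back to C9, with a double bond between C5 and C7 and a second, unlabelled oxygen doubly bonded to S4. The right-hand side of each holds two separate molecules: an open chain of the four carbons C9, C5, C7 and C1, and sulfur dioxide, made up of S4, O3 and the unlabelled oxygen. The bond changes are the same for both members. C1-S4 and C9-O3 break, which opens the ring at two places. C1-C7 and C5-C9 each rise to a double bond, C7-C5 drops to a single bond, and O3-S4 rises to a double bond.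

The one group that is changed sits on C9, an atom whose bonds change. On the left-hand side it shares that carbon with O3 and C5; on the right-hand side it is on C9 at one end of the diene, and sulfur dioxide holds no part of it. In the 3-nitrophenyl member a carbon of the benzene ring is bonded directly to C9, and the nitro group stands meta to that carbon. In the benzyl member a methylene carbon is bonded to C9, and the phenyl ring stands on that methylene, one atom away from C9.

For both members the reaction energy is taken between the separate, relaxed molecules of the two sides, right-hand side less left-hand side; the four numbers rest on the structures optimised in the gas phase; neither the kind of energy nor the level changes: each number is an electronic reaction energy at B3LYP-D3(BJ)/def2-SVP; lower means further towards the negative; at 1.0 kcal/mol or less apart, two reaction energies are too close to call.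

In the gas phase, 12.2 kcal/mol is computed as the reaction energy of the 3-nitrophenyl member, 18.2 kcal/mol as that of the benzyl member; the two differ by 6.0 kcal/mol, with the 3-nitrophenyl member the lower.

In a conductor-like polarizable continuum model of acetonitrile the 3-nitrophenyl member shows a reaction energy of 13.6 kcal/mol, the benzyl member one of 18.9 kcal/mol; the difference comes to 5.3 kcal/mol, and the lower value belongs to the 3-nitrophenyl member.

The difference, the benzyl member's reaction energy less the 3-nitrophenyl member's, is itself a reaction energy: that of a formal exchange, the benzyl member's reaction run forwards and the 3-nitrophenyl member's run backwards.

The shifts from the gas phase to the conductor-like model of acetonitrile are +1.4 kcal/mol (the 3-nitrophenyl member) and +0.7 kcal/mol (the benzyl member); the difference reads +6.0 kcal/mol in the gas phase and +5.3 kcal/mol in the conductor-like model of acetonitrile and so changes by 0.7 kcal/mol.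

Within the class (240 counted pairs from 221 reactions), one reaction energy shifts by 0.6 kcal/mol and a pair's difference by 0.3 kcal/mol (median sizes); in eight pairs out of ten the difference changes by 0.7 kcal/mol at most; for the 132 pairs that can be ranked in the gas phase, the ranking in the conductor-like model of acetonitrile is the same in 120, reversed in none and too close to call in 12; this pair is part of that count.

For one more pair from the class, the difference in the gas phase is kept as the estimate in the conductor-like model of acetonitrile, with 0.7 kcal/mol either way covering eight cases out of ten; in 120 of the 132 ranked pairs the lower member stays the same; the 0.3 kcal/mol of a difference compares with 0.6 kcal/mol for a reaction energy on its own: at least double; the counts compare one setting with the other and give no verdict on the continuum model.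

For this pair the rule is off by 0.7 kcal/mol, a miss within the 0.7 kcal/mol that covers eight pairs in ten; in the gas phase as in the conductor-like model of acetonitrile, the lower reaction energy belongs to the 3-nitrophenyl member.

How often such an estimate holds was counted on some computed cases of the class; for further cases it may hold less often.

The def2-SVP basis is too small for the bonds of oxidised sulfur. With the geometries unchanged, a better level, ωB97M-V/def2-TZVP, gives gas-phase reaction energies of +7.0 kcal/mol for the 3-nitrophenyl member and +11.4 kcal/mol for the benzyl member.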